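Which bonds have to be made and broken in `C/[N+:8]([CH2-:7])=[CH:5]/C#N.O=[N+]([O-])[CH:9]=[CH2:1]>>C[N:8]1[CH2:7][C@@H:9]([N+](=O)[O-])[CH2:1][C@@H:5]1C#N`, and what barrier does the calculation give for this step?

The step drawn here, read from left to right, is a 1,3-dipolar cycloaddition of an azomethine ylide to an alkene.

Two bonds form, C5-C1 and C7-C9, and no bond breaks. C1-C9 and C5-N8 each drop to a single bond. One molecule is the ylide, a chain of three atoms, C7, N8 and C5, with N8 at its centre. C7 is a methylene carbon with a formal negative charge. N8 carries a formal positive charge and a methyl group, and it is drawn with a double bond to C5. C5 bears one hydrogen and a cyano group. The other molecule is nitroethene, an alkene of two carbons. C9 bears one hydrogen and the nitro group, and C1 is the methylene end with two hydrogens. The labels fix the pairing. C7, the methylene end of the ylide, is joined to C9, the carbon with the nitro group. C5, the carbon with the cyano group, is joined to C1, the methylene end of the alkene. The product is a pyrrolidine, a new five-membered ring of N8 and four carbons. Its nitrogen is neutral and keeps the methyl group, C5 and C9 are stereocentres that keep the cyano and nitro groups, and C1 is the one ring carbon between them.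

Electronic energies in the gas phase, barriers from the complex of the two partners; both levels on geometries from B3LYP-D3(BJ)/def2-SVP.

A complex of the two molecules lies 9.7 kcal/mol below them at M06-2X/def2-TZVP, and the saddle point 7.1 kcal/mol below them: counted from the separated molecules the barrier would be negative, so the barriers here count from the complex.

2.6 kcal/mol at M06-2X/def2-TZVP, 2.6 kcal/mol at ωB97M-V/def2-TZVP: this step's barrier moves by 0.0 kcal/mol between the two.

Of its class 308 steps are computed alike: for them that move has a median of -0.3 kcal/mol, and eight of ten lie between -0.6 kcal/mol and +0.2 kcal/mol: this step lies inside that span.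

The class's median move, -0.3 kcal/mol, is small: what counts on a next step of this class computed alike is the allowance: the barrier at M06-2X/def2-TZVP with the median added came within 0.5 kcal/mol of the barrier at ωB97M-V/def2-TZVP in eight of ten or more of these steps.

This step's own sum, 2.3 kcal/mol, misses its barrier at ωB97M-V/def2-TZVP by 0.3 kcal/mol: within the allowance; with nothing added the two barriers lie 0.0 kcal/mol apart; this step is itself among the 308 steps counted.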